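`C[Si](C)(C)C[C:8]#[C:9][CH2:3][O:2][C:1](C)=[CH2:7]`

C1 carries a methyl group, a double bond to the methylene end C7 and a single bond to O2. O2 is bonded on its other side to the methylene carbon C3, and C3 sits next to C9, one end of the triple bond C9-C8. C8, the other end, carries a methylene group that bears a trimethylsilyl group. O2 is the only oxygen in the molecule, and C9 bears nothing beyond C3 and C8. The trimethylsilyl group is drawn alike on both sides. The reaction as drawn is `C[Si](C)(C)C[C:8]#[C:9][CH2:3][O:2][C:1](C)=[CH2:7]>>C[Si](C)(C)C[C:8]([CH2:7][C:1](C)=[O:2])=[C:9]=[CH2:3]`.

Setting the two sides next to each other, the new bond C7-C8 forms and O2-C3 breaks. C1-O2 rises to a double bond, C7-C1 drops to a single bond and C3-C9 rises to a double bond, while C9-C8 goes from a triple to a double bond. On the right, C8 holds three neighbours: C7, C9 and the methylene group with the silicon on it. C7 links C8 to C1, which carries its methyl group and a double bond to O2. C3 stands as a methylene end on C9. The reacting atoms C1, O2, C3, C9, C8 and C7 form a ring of six atoms at the transition state.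

The step drawn here, read from left to right, is a propargyl Claisen-type [3,3]-sigmatropic rearrangement to an allene.

From here on the path itself is followed. Here the level is B3LYP-D3(BJ)/def2-SVP in the gas phase, energies are told in electronic energy and a barrier is measured from the minimum at the reactant end of the path, save where something else is named. The bond orders are of Wiberg's kind, in the IAO basis. Watch C7 and C8, and O2 and C3: at 24% of the stretch of the path in which the bonds change, the electronic energy at B3LYP-D3(BJ)/def2-SVP in the gas phase is 19.9 kcal/mol above the minimum at the reactant end of the path, with C7-C8 at 2.35 Å (bond order 0.15), O2-C3 at 1.62 Å (0.74).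

How high does the energy stand at the top of the path? The climb comes to a 24.2 kcal/mol barrier above the minimum at the reactant end of the path, in electronic energy at B3LYP-D3(BJ)/def2-SVP in the gas phase. Beside it stands a 28.8 kcal/mol barrier above the minimum at the reactant end of the path, in electronic energy at ωB97M-V/def2-TZVP//B3LYP-D3(BJ)/def2-SVP in the gas phase.

Where does the transition state lie? 41% of the stretch of the path in which the bonds change lies before the transition state. Early or late is judged here by the bond orders: on average the two forming and breaking bonds have come 40% of their way at the transition state (early under 40%, late over 60%), which makes it central; the place on the way, in per cent of the stretch, is a second measure. The path runs in one stage.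

What do C7-C8 and O2-C3 look like past the top of the path? At 96% of the stretch of the path in which the bonds change, the electronic energy at B3LYP-D3(BJ)/def2-SVP in the gas phase is 4.6 kcal/mol below the minimum at the reactant end of the path, with C7-C8 at 1.60 Å (bond order 0.91), O2-C3 at 2.36 Å (0.05).

The path goes on beyond the point at 96% of that stretch: the energy there is still 17.7 kcal/mol above the minimum at the product end of the path. The step carries a reaction energy of -22.3 kcal/mol between the minima at the two ends of the path, in electronic energy at B3LYP-D3(BJ)/def2-SVP in the gas phase.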